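`CC(C)/[CH:8]=[S+:1]/[O-:7].COC(=O)CC[C:4]#[CH:6]>>COC(=O)CC[C:4]1=[CH:6][O:7][S:1][C@@H:8]1C(C)C`

`CC(C)/[CH:8]=[S+:1]/[O-:7].c1coc(C[C:4]#[CH:6])n1>>CC(C)[C@H:8]1[S:1][O:7][CH:6]=[C:4]1Cc1ncco1`

The two reactions drawn here belong to one class: read from left to right, each is a 1,3-dipolar cycloaddition of a sulfine (a thiocarbonyl oxide) to an alkyne.

Both the (methoxycarbonyl)methyl member and the oxazol-2-yl member start from the same sulfine: C8 carries a hydrogen and an isopropyl group and is double-bonded to S1, and S1 carries O7, with a formal positive charge on S1 and a formal negative charge on O7. Both also use a terminal alkyne, with C6 as the end carbon bearing its hydrogen and C4 as the inner carbon. In both, two bonds form: C8-C4 and O7-C6. C8-S1 drops to a single bond, C4-C6 drops to a double bond, and no bond breaks as drawn. Each product has a five-membered ring of C8, S1, O7, C6 and C4, and the isopropyl group stays on C8. The one change lies in the side chain of the alkyne. C4 bears a methylene, and this methylene bears the changed group. The group sits one carbon away from C4, on no atom that gains or loses a bond. In the (methoxycarbonyl)methyl member it is a second methylene ending in a methyl ester; in the oxazol-2-yl member it is a five-membered ring of three carbons, one oxygen and one nitrogen, joined through the carbon between oxygen and nitrogen.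

Either member's barrier starts from the separated molecules; two barriers that lie 1.0 kcal/mol or less apart count as too close to call; both media are asked on one set of geometries, optimised in the gas phase; every barrier below is an electronic energy at B3LYP-D3(BJ)/def2-SVP. In the gas phase the calculation gives 12.2 kcal/mol for the (methoxycarbonyl)methyl member and 9.7 kcal/mol for the oxazol-2-yl member; the oxazol-2-yl member's is the lower by 2.5 kcal/mol. The (methoxycarbonyl)methyl member's barrier stands at 14.7 kcal/mol and the oxazol-2-yl member's at 13.4 kcal/mol in a conductor-like polarizable continuum model of acetonitrile; the oxazol-2-yl member's is the lower by 1.3 kcal/mol. With the change of medium the (methoxycarbonyl)methyl member's barrier moves by +2.5 kcal/mol and the oxazol-2-yl member's by +3.7 kcal/mol; with its sign, as the oxazol-2-yl member's barrier less the (methoxycarbonyl)methyl member's, the gap reads -2.5 kcal/mol and then -1.3 kcal/mol: a move of 1.2 kcal/mol. Taking the counted pairs of the class together, 562 pairs of 457 reactions, barriers move by 3.0 kcal/mol in the median, gaps by 0.4 kcal/mol, each taken without its sign; in eight of ten pairs the gap moves by 1.0 kcal/mol at most; 276 of the pairs have a gap that is called in the gas phase: in the conductor-like model of acetonitrile the order is kept in 221 of these, turned round in 1 and too close to call in 54; this pair is among those counted. When a further pair of the class is taken up, the gap in the gas phase stands for the gap in the conductor-like model of acetonitrile, give or take 1.0 kcal/mol in eight cases of ten; a barrier by itself moves by 3.0 kcal/mol in the median, at least twice as far as a gap (0.4 kcal/mol); the 1.0 kcal/mol comes from the spread of the gaps' moves and holds nothing of the error of the continuum model. The gap of this pair moves by 1.2 kcal/mol, which lies beyond the 1.0 kcal/mol of eight in ten; the pair's order holds: the oxazol-2-yl member has the lower barrier in the gas phase and in the conductor-like model of acetonitrile.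

How often such an estimate holds was counted on some computed cases of the class; for further cases it may hold less often.

The def2-SVP basis is too small for the bonds of oxidised sulfur. Outside that comparison, on the same geometries, the more reliable ωB97M-V/def2-TZVP gives gas-phase barriers of 23.0 kcal/mol for the (methoxycarbonyl)methyl member and 21.0 kcal/mol for the oxazol-2-yl member.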